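Bonds to break and make in `CC(=O)O[C:10]1=[CH:6][C@H:5]2[CH2:4][CH2:2][C@@H:7]1[C:3](C#N)=[C:9]2C#N>>CC(=O)O[c:10]1[cH:6][cH:5][c:9](C#N)[c:3](C#N)[cH:7]1.[CH2:4]=[CH2:2]`: C5-C4 and C7-C2 break, and what gets made is bond order, on C5-C6, C5-C9, C10-C7, C7-C3 and C2-C4. As drawn, from left to right, this step is a retro-Diels-Alder loss of an alkene from a bicyclooctadiene to an arene. The reactant is a cage of carbon with C5 and C7 as its two bridgeheads, each bearing one hydrogen, and with three bridges running between them. Every ring of the bicycle as drawn has six members. The saturated bridge is made of two methylene carbons, C4 attached to C5 and C2 attached to C7. The second bridge runs through C6 and C10, with a double bond between them: C6 bears a hydrogen, and C10 carries the acetoxy group through its ester oxygen. The third bridge runs through C9 and C3, also joined by a double bond, and each of these two carbons bears a cyano group. C5-C4 and C7-C2 are the two bonds that tie the saturated bridge to the cage, and both break in the same step. C2-C4, a single bond in the reactant, rises to a double bond, and that bridge leaves as ethene. C5-C6, C5-C9, C10-C7 and C7-C3 are single as drawn in the reactant and gain double-bond character, while C6-C10 and C3-C9, double as drawn there, end as ring bonds of the arene. New in the larger product is the benzene ring through C10, C6, C5, C9, C3 and C7, where C5 and C7 now bear a hydrogen and their two ring neighbours. Counted from the reactant at its lowest located minimum: electronic energies, gas phase, geometries from B3LYP-D3(BJ)/def2-SVP throughout. This step's barrier reads 34.2 kcal/mol at M06-2X/def2-TZVP and 37.1 kcal/mol at ωB97M-V/def2-TZVP, a move by +2.9 kcal/mol. The 112 steps of its class computed alike show +3.2 kcal/mol in the median for that change, eight of ten between +2.9 kcal/mol and +3.5 kcal/mol: this step lies at the lower edge of that span. For a next step of this class computed alike: add the class's median to the barrier at M06-2X/def2-TZVP and allow for 0.3 kcal/mol: in eight of ten or more of these steps the sum lay that near the barrier at ωB97M-V/def2-TZVP. For this step too the sum came within the allowance: 37.4 kcal/mol, 0.3 kcal/mol from its barrier at ωB97M-V/def2-TZVP; without the median added the miss is 2.9 kcal/mol; this step is itself among the 112 steps counted.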